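What has to happen for `C/[N:1]=[C:4](\C)[O:5][c:3]1ccccc1F>>C[N:1]([C:4](C)=[O:5])[c:3]1ccccc1F` to go from left to right, and how high is its barrier?

Start with the bonds that have to be made and broken. C3-N1 forms and C3-O5 breaks, and those two events carry the aryl ring across. Look at C3 on the left: it is the ring carbon joined to O5, and O5 is joined to C4. On the right, C3 is joined to N1, and O5 no longer bears the ring. Two further bonds change as well, though neither is made or broken outright. O5-C4 rises to a double bond, and C4-N1 drops to a single bond. The double bond of the left-hand structure, between N1 and C4, therefore gives way to a double bond between C4 and O5 on the right.

Now read the whole change atom by atom. N1 begins with two neighbours, its methyl carbon and C4, and ends with three, having taken on C3. O5 begins with two neighbours, C3 and C4, and ends with one, C4. C4 keeps its three neighbours, N1, O5 and its methyl carbon, on both sides of the arrow. The chain of N1, C4 and O5 therefore stays intact, and the ring travels from one end of it to the other. The left-hand structure is an aryl imidate and the right-hand one is a tertiary amide, with its carbonyl group at C4. The fluorine stands on the ring carbon next to C3 on both sides, and no bond to it changes.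

How high is the pass for that journey?

Energies are electronic, at B3LYP-D3(BJ)/def2-SVP; the barrier is counted from the minimum at the reactant end of the path; each number in a solvent rests on single points at the gas-phase geometries and is set against the gas phase; 0.5 kcal/mol or less counts as about the same. For this passage of C3 from O5 to N1, the calculation finds a barrier of 40.7 kcal/mol in the gas phase. C3 is the one ring atom that changes its partner. The conductor-like model lowers the barrier by 2.3 kcal/mol in acetonitrile and lowers it by 1.3 kcal/mol in toluene. The methyl groups on N1 and C4 stay in place in both structures as drawn. SMD lowers the barrier by 2.9 kcal/mol in acetonitrile and lowers it by 1.8 kcal/mol in toluene. The two continuum models part most for acetonitrile: SMD gives a barrier 0.6 kcal/mol lower than the conductor-like model. Charges are IAO charges. The labelled atoms are N1, the nitrogen bearing a methyl group; C3, the ring carbon that bears oxygen on the left and nitrogen on the right; C4, the carbon between nitrogen and oxygen; and O5, the oxygen; at them C3-N1 forms, C3-O5 breaks, O5-C4 rises to a double bond and C4-N1 drops to a single bond. Signs aside, the labelled atoms bear about as much charge at the transition state as at the reactant end of the path. Of every 100 steps computed alike whose labelled atoms bear about as much charge, signs aside, at the transition state, acetonitrile in the conductor-like model lowers the barrier in 48, leaves it about the same in 35 and raises it in 17: this step is one of the 48 with the lower barrier; in SMD acetonitrile lowers this step's barrier.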